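Look at the reactant, `C[C:4](=O)[NH:3][C:1](O)=[C:6](C)C`, and read what sits on the reacting atoms. N3 carries one hydrogen and is joined to two carbons. One of them is C4, the carbonyl carbon of an acetyl group. The other is C1, which bears a hydroxyl group and is drawn with a double bond to C6. C6 in turn carries two methyl groups. Now look at the product, `[H]/[N:3]=[C:1](\O)[C:6](C)(C)[C:4](C)=O`. The acetyl group has moved. What has to happen for that? C4-C6 forms and N3-C4 breaks. In the drawing N3-C1 rises to a double bond and C1-C6 drops to a single bond. The four reacting atoms, N3, C1, C6 and C4, make up a ring of four atoms at the transition state.

What would you expect from the drawings alone? A forecaster who saw only the structures reasoned that an acyl shift through such a small ring should be disfavoured in its orbitals and its geometry, so it expected a high barrier. The forecaster thought that C6 would be a good nucleophile toward the carbonyl carbon C4. It reasoned that this attack could begin while C4 was still bound to N3, so that the nitrogen would let go only afterwards. The forecaster pictured a hidden stage with a tetrahedral C4, so the motion should run in two stages across one transition state. The forecaster judged that the product would give up the conjugation of the reactant, and it expected an uphill step with a late transition state.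

Now walk along the path with me. Two conventions come ahead of the numbers. On energies, what follows is electronic energy at B3LYP-D3(BJ)/def2-SVP in the gas phase wherever nothing else is named, with each barrier counted from the minimum at the reactant end of the path. On bonding, the bond orders are of Wiberg's kind, in the IAO basis.

Where do the acetyl carbon and its two partners stand at the start of the stretch? In the calculation, 1% into the stretch of the path in which the bonds change, the electronic energy at B3LYP-D3(BJ)/def2-SVP in the gas phase stands at 17.0 kcal/mol above the minimum at the reactant end of the path; C4-C6 is 2.69 Å long (bond order 0.03), N3-C4 is 1.42 Å long (1.04).

Keep your eye on the same two bonds and go on to the top. How high is it? The path crests at a 49.3 kcal/mol barrier in electronic energy above the minimum at the reactant end of the path at B3LYP-D3(BJ)/def2-SVP in the gas phase. A single-point energy on the same geometries yields a 49.0 kcal/mol barrier in electronic energy above the minimum at the reactant end of the path at ωB97M-V/def2-TZVP//B3LYP-D3(BJ)/def2-SVP in the gas phase. Regarding the height, the blind forecast of 40.0 kcal/mol for the barrier in electronic energy above the minimum at the reactant end of the path at B3LYP-D3(BJ)/def2-SVP in the gas phase lies 9.3 kcal/mol under the calculated value.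

And where along the stretch does that top lie? The transition state comes at 63% of the stretch of the path in which the bonds change. On its position, the blind forecast that the transition state would be late does not hold: judged by how far the bond changes have come, the transition state is central.

Next, ask of each bond where its own midpoint comes. For the new bond, C4-C6 reaches half of its change at 62% of the stretch of the path in which the bonds change. For the old one, N3-C4 reaches half of its change at 68% of that stretch. As to the sequence: the blind forecast that C4-C6 would change before N3-C4 along the path has the numbers leaning in its favour: they put C4-C6 ahead, though not by enough on every measure for a firm call. The forecast that the path would run in two stages does not hold: the path has a single stage.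

Last, go to the far end of the stretch and look once again at the acetyl carbon and its two partners, where 100% into the stretch of the path in which the bonds change, the electronic energy at B3LYP-D3(BJ)/def2-SVP in the gas phase stands at 17.3 kcal/mol above the minimum at the reactant end of the path; C4-C6 is 1.60 Å long (bond order 0.88), N3-C4 is 2.26 Å long (0.07).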